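What does the barrier of this ring closure come to in two kinds of calculation, and what do I allow for on a next step of its class?

Start with the two atoms that react, in the reaction as drawn: `COC(OC)/[CH:8]=[CH:9]/[CH:4]=[CH:6]\[CH:7]=[C:2]=O>>COC(OC)[C@@H:8]1[CH:9]=[CH:4][CH:6]=[CH:7][C:2]1=O`. The step drawn here, read from left to right, is a six-electron ring closure of a dienylketene to a cyclohexa-2,4-dienone. C2 is the ketene carbon, with one double bond to oxygen and another to C7. C8 stands at the other end of the chain, where it carries one hydrogen and a carbon bearing two methoxy groups, and a double bond joins it to C9. Between C7 and C9 lies the C6-C4 double bond, with C7 and C9 drawn cis across it. The new bond is C2-C8, which forms between the two ends of the chain. C2-C7 drops to a single bond, C6-C4 drops to a single bond, and C9-C8 drops to a single bond. C7-C6 rises to a double bond, and C4-C9 rises to a double bond. The product has a six-membered carbon ring, with a ketone at C2 and, at C8, a stereocentre bearing the hydrogen and the methoxy-bearing carbon.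

Barriers from the reactant at its lowest located minimum, in electronic energy, in the gas phase, on geometries optimised at B3LYP-D3(BJ)/def2-SVP. This step's barrier is 7.8 kcal/mol at B3LYP-D3(BJ)/def2-SVP and 10.6 kcal/mol at B3LYP-D3(BJ)/def2-TZVP: it moves by +2.8 kcal/mol. The class's own record, 115 steps computed alike: a median move of +1.3 kcal/mol, eight of ten from +0.9 kcal/mol to +1.8 kcal/mol: this step lies over the upper end of that span. What carries over to a next step computed alike is the barrier at B3LYP-D3(BJ)/def2-SVP plus the class's median, with an allowance of 0.5 kcal/mol, as an estimate of the barrier at B3LYP-D3(BJ)/def2-TZVP: the sum lay that near in eight of ten or more of the steps counted. This step's own barriers, 7.8 kcal/mol at B3LYP-D3(BJ)/def2-SVP and 10.6 kcal/mol at B3LYP-D3(BJ)/def2-TZVP, differ by 2.8 kcal/mol; the class's median added gives a sum of 9.1 kcal/mol, 1.5 kcal/mol away: outside the allowance. This step is one of the 115 steps counted.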